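`CN(C)C(=O)C[CH2:8][C:5](=O)[N:1]=[N+:2]=[N-:3]>>CN(C)C(=O)C[CH2:8][N:1]=[C:5]=O.[N:2]#[N:3]`

`COC(=O)OC[CH2:8][C:5](=O)[N:1]=[N+:2]=[N-:3]>>COC(=O)OC[CH2:8][N:1]=[C:5]=O.[N:2]#[N:3]`

Taken from left to right as drawn, each of the two reactions is a Curtius rearrangement.

The single change between the two structures: the dimethylcarbamoyl member carries a dimethylcarbamoyl group where the methoxycarbonyloxy member carries a methoxycarbonyloxy group. The dimethylcarbamoyl group is bound through its carbonyl carbon, the methoxycarbonyloxy group through an oxygen, and each to the same unlabelled methylene carbon. On the left of each reaction stands one molecule, an acyl azide: C5 carries the carbonyl oxygen and is bonded to C8 and to N1, and N1, N2 and N3 make up the azide chain. On the right stand two molecules, an isocyanate and dinitrogen. In the isocyanate, N1 is bonded to C8 and to C5; the dinitrogen is N2 and N3 on their own. The bond changes are the same for both members. New on the right is C8-N1; gone are C8-C5 and N1-N2. C5-N1 rises to a double bond, and N2-N3 rises to a triple bond. The changed group is on none of the labelled atoms: on both sides, the unlabelled methylene carbon stands between it and C8, which puts it further off from the atoms whose bonds change.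

The same structures, optimised at B3LYP-D3(BJ)/def2-SVP, are used for both kinds of energy, and the harmonic frequencies come from that level; two reaction energies within 1.0 kcal/mol of each other are too close to call; otherwise the more negative one is named as the lower; the reaction energies compared come from the single level B3LYP-D3(BJ)/def2-SVP, for the gas phase; for both members the reaction energy is taken between the separate, relaxed molecules of the two sides, right-hand side less left-hand side; a molecule's zero-point-corrected energy takes in, beside the electronic energy, the energy that its harmonic vibrations keep at absolute zero.

The reaction energies in electronic energy are -42.4 kcal/mol (the dimethylcarbamoyl member) and -43.3 kcal/mol (the methoxycarbonyloxy member): too close to call, the difference being 0.9 kcal/mol.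

The dimethylcarbamoyl member has a reaction energy of -44.8 kcal/mol in the zero-point-corrected energy, the methoxycarbonyloxy member one of -45.9 kcal/mol: a difference of 1.1 kcal/mol, and the methoxycarbonyloxy member lies lower.

The difference, the methoxycarbonyloxy member's reaction energy less the dimethylcarbamoyl member's, is itself a reaction energy: that of a formal exchange, the methoxycarbonyloxy member's reaction run forwards and the dimethylcarbamoyl member's run backwards.

The step from electronic energy to the zero-point-corrected energy changes the reaction energy of the dimethylcarbamoyl member by -2.4 kcal/mol and that of the methoxycarbonyloxy member by -2.6 kcal/mol; the difference reads -0.9 kcal/mol in electronic energy and -1.1 kcal/mol in the zero-point-corrected energy and so changes by 0.2 kcal/mol.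

From 203 reactions of this class 297 pairs were formed and counted: the median shift of a reaction energy is 2.6 kcal/mol in size, the median change of a difference 0.1 kcal/mol; eight in ten differences change by 0.2 kcal/mol or less; 148 pairs can be ranked in electronic energy, and in the zero-point-corrected energy the ranking is unchanged in 138, reversed in none and lost, as too close, in 10; this pair is one of the pairs counted for the class.

Looking ahead to the next pair of this class, carry the difference in electronic energy over unchanged; eight times out of ten the difference in the zero-point-corrected energy lies within 0.2 kcal/mol of that; the lower member stays the lower in 138 of 148 pairs that can be ranked; one reaction energy alone shifts by 2.6 kcal/mol in the median, at least double the 0.1 kcal/mol of a difference; the counts compare one setting with the other and give no verdict on the harmonic treatment.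

For this pair the rule is off by 0.2 kcal/mol, a miss within the 0.2 kcal/mol that covers eight pairs in ten; no ranking can be given in electronic energy; in the zero-point-corrected energy the methoxycarbonyloxy member is the lower.

How often such an estimate holds was counted on some computed cases of the class; for further cases it may hold less often.

On the same geometries the more reliable ωB97M-V/def2-TZVP gives electronic reaction energies of -51.5 kcal/mol for the dimethylcarbamoyl member and -52.3 kcal/mol for the methoxycarbonyloxy member.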